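`Fc1ccccc1[C:4]#[N+:10][CH-:9]/[CH:8]=[CH:2]\[CH3:1]`

The bonds to be made and broken here are H1-C4 and H1-C1, and the reaction as drawn holds both: `Fc1ccccc1[C:4]#[N+:10][CH-:9]/[CH:8]=[CH:2]\[CH3:1]>>Fc1ccccc1/[CH:4]=[N:10]/[CH:9]=[CH:8]\[CH:2]=[CH2:1]`

On the left, H1 is one of the three hydrogens on the methyl carbon C1, which is joined to C2. A chain runs from C2 through C8 and C9 to N10, and N10 carries the triple bond to C4, the carbon that bears the fluorophenyl ring. N10 has a formal positive charge and C9 a formal negative one. On the right, both formal charges are gone, C4 holds the former H1, and C1 is a methylene end. H1 has to pass from one end of this chain to the other: H1-C1 breaks and H1-C4 forms.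

The drawn bonds of the chain change in the same step. C1-C2 rises to a double bond, C2-C8 drops to a single bond, C8-C9 rises to a double bond, and C4-N10 drops from a triple to a double bond.

The step drawn here, read from left to right, is a [1,6] shift of hydrogen from a methyl group, cis to the dipole on the far carbon of the vinyl group, to the nitrile carbon of a C-vinyl nitrile ylide, giving a 2-azatriene.

The saddle point and the minima on both sides were optimised at B3LYP-D3(BJ)/def2-SVP. The levels M06-2X/6-311+G(d,p) and ωB97X-D/6-311+G(d,p) are single points on those structures. Two questions stay open. How high is the barrier for carrying H1 across to C4, and how far does that number differ from level to level?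

Here the level is B3LYP-D3(BJ)/def2-SVP in the gas phase, energies are told in electronic energy and a barrier is measured from the reactant at its lowest located minimum, save where something else is named. The shifts come before the barriers themselves. What does going to the first of the single-point levels do to the barrier? From B3LYP-D3(BJ)/def2-SVP to M06-2X/6-311+G(d,p)//B3LYP-D3(BJ)/def2-SVP the barrier, counted from the reactant at its lowest located minimum, rises by 3.2 kcal/mol; both barriers are in electronic energy in the gas phase.

And what does going to the second do? From B3LYP-D3(BJ)/def2-SVP to ωB97X-D/6-311+G(d,p)//B3LYP-D3(BJ)/def2-SVP the barrier, counted from the reactant at its lowest located minimum, rises by 1.8 kcal/mol; both barriers are in electronic energy in the gas phase.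

With the shifts told, how high is the barrier at each level? Keeping the structures of the saddle point and of the minima on both sides as B3LYP-D3(BJ)/def2-SVP gave them, the barrier in electronic energy above the reactant at its lowest located minimum in the gas phase is 11.6 kcal/mol at B3LYP-D3(BJ)/def2-SVP, 14.8 kcal/mol at M06-2X/6-311+G(d,p) and 13.4 kcal/mol at ωB97X-D/6-311+G(d,p).

A further question concerns the two ends of the path, with H1 on C1 at one end and on C4 at the other. What is the energy of the whole step? The calculation arrives at a reaction energy of -26.8 kcal/mol in electronic energy between the reactant and the product, each at its lowest located minimum at B3LYP-D3(BJ)/def2-SVP in the gas phase. Next comes a reaction energy of -29.4 kcal/mol in electronic energy between the reactant and the product, each at its lowest located minimum at M06-2X/6-311+G(d,p)//B3LYP-D3(BJ)/def2-SVP in the gas phase. Beside these stands a reaction energy of -28.8 kcal/mol in electronic energy between the reactant and the product, each at its lowest located minimum at ωB97X-D/6-311+G(d,p)//B3LYP-D3(BJ)/def2-SVP in the gas phase.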